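We put the molecule on the board: `Oc1c(-c2ccsc2)c[n:6][c:2]2n1n[cH:4][c:9]2-[c:10]1[c:1]2[cH:8]cccc2cc[cH:7]1`. At the far end of the drawing a hydroxyl group sits on a pyrimidine ring, and the carbon beside it carries a thiophene ring. From there we walk along the ring through a carbon bearing hydrogen to N6 and on to C2, a fusion carbon shared with a pyrazole ring. Stepping round the pyrazole, we pass its bridgehead nitrogen and the nitrogen beside it, reach C4, and arrive at C9. C9 holds a naphthalene by C10, and there is our moving part, the bond C9-C10. A neural network potential named OrbMol v2 supplied the geometries and energies. We follow the turning of the pyrazole against the naphthalene about C9-C10. The motion is a turn about the bond linking two aromatic rings, through the flat form. Next to the axis, C4 bears a hydrogen, C2 belongs to a fused ring, C7 bears a hydrogen and C1 belongs to a fused ring. The drawing leaves things open, and we write them down. Which atoms pass each other? How far does the turn carry? How tight do the contacts get at the top? Does the axis or its angles give way? What does the passage cost, and do the two ends come out level? We take the shape first. In the flat form C2 lines up with C7, and C4 with C1. At the top of the barrier the twist of one ring against the other comes to 0°; it is about 50° in the starting form and about 45° in the final form. The torsion C2-C9-C10-C1 measures 180° at the top of the barrier. Where C2 passes C7, N6···H7 closes to 2.13 Å at the top of the barrier. At the top of the barrier, where C4 meets C1, H4···H8 is down to 1.71 Å. C9-C10 is 1.49 Å at the top of the barrier, against 1.47 Å in the starting form and 1.47 Å in the final form. The angle C9-C10-C7 goes from 119° through 117° at the top of the barrier to 119°. The potential was built to copy ωB97M-V/def2-TZVPD. We now leave the geometry and turn to the energy ledger. The zero is the first minimum, in gas-phase electronic energy. The turn passes over a saddle point 5.5 kcal/mol above the start. A single starting conformer underlies the barrier. End minus start comes to 0.0 kcal/mol, and the two count as level. A second flat form, C2 beside C1, was left out.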